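Student: What are the two molecules in this step, and which bonds are new on the product side?

Tutor: Start with the groups at the reacting atoms, as the drawing has them: `COC(=O)[N-:4][N+:7](C)=[CH2:9].C[Se][CH:5]=[CH2:6]>>COC(=O)[N:4]1[N:7](C)[CH2:9][CH2:6][C@H:5]1[Se]C`.

The step drawn here, read from left to right, is a 1,3-dipolar cycloaddition of an azomethine imine to an alkene.

The azomethine imine, `[CH2:9]=[N+:7](C)[N-:4]C(=O)OC`, has a chain of three atoms at its reacting end: N4, N7 and C9. N4 carries the formal negative charge and the methoxycarbonyl group. N7 carries the formal positive charge and a methyl group, and a double bond joins it to C9, a methylene end. The alkene, `[CH2:6]=[CH:5][Se]C`, has its double bond between C5 and C6. C5 bears the methylseleno group, and C6 is a methylene end.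

On the product side stands one neutral molecule, `COC(=O)[N:4]1[C@H:5]([Se]C)[CH2:6][CH2:9][N:7]1C`, a saturated ring of five atoms with two nitrogens next to each other. Two bonds are new there. C9-C6 forms between the methylene end of the azomethine imine and the methylene end of the alkene. N4-C5 forms between the nitrogen bearing the methoxycarbonyl group and the carbon bearing the methylseleno group. Of the two drawn double bonds, C9-N7 drops to a single bond and C6-C5 drops to a single bond. The formal charges on N4 and N7 are gone from the product. C5 is drawn as a stereocentre with one defined configuration.

Both reaction energies are taken between the separate, relaxed molecules of the two sides, the reactant side's energy being taken off the product side's; everything here is at B3LYP-D3(BJ)/def2-SVP in the gas phase, the geometries and harmonic frequencies too; the class is one in which two molecules become one. For this step the calculation gives a reaction energy of -52.3 kcal/mol in electronic energy and of -47.7 kcal/mol with zero-point energy: its correction is +4.6 kcal/mol. The correction is a change in zero-point energy, the energy that every vibration keeps even at absolute zero: where two molecules join, part of their translation and rotation turns into new vibrations, which add to the product side's zero-point energy. Over all 22,029 computed steps in which two molecules become one, whatever their class, none larger than 28 non-hydrogen atoms, the median of the corrections is +4.5 kcal/mol and four in five fall between +3.4 kcal/mol and +5.6 kcal/mol; a step of an unknown class can go by this: add 4.5 kcal/mol to its electronic reaction energy, give or take 1.1 kcal/mol. That count is mostly of cycloadditions, though, and a whole class of any kind can lie outside its margin. +4.7 kcal/mol is the median correction of 238 counted steps of this one class; four in five of them lie from +4.3 kcal/mol to +5.1 kcal/mol; the step told here stands inside that range. On a further step of the class the estimate of the reaction energy with zero-point energy is its electronic reaction energy plus 4.7 kcal/mol, give or take 0.4 kcal/mol, that range's farthest reach from its median; the two margins come from how far the corrections scatter; the error of the level itself is in neither. Here the rule by the count of molecules yields -47.8 kcal/mol and the calculation -47.7 kcal/mol: a gap of 0.1 kcal/mol, inside that rule's margin of 1.1 kcal/mol. The class's rule yields -52.3 kcal/mol plus 4.7 kcal/mol, that is -47.6 kcal/mol, and leaves 0.1 kcal/mol to the computed -47.7 kcal/mol: inside the class's margin of 0.4 kcal/mol; of the two rules neither lands nearer.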